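`C[C:7](C)(C(=O)C(F)(F)F)[C:4](=O)[N:3]=[N+:1]=[N-:6]>>C[C:7](C)(C(=O)C(F)(F)F)[N:3]=[C:4]=O.[N:1]#[N:6]`

`CCO[C:7](C)(C)[C:4](=O)[N:3]=[N+:1]=[N-:6]>>CCO[C:7](C)(C)[N:3]=[C:4]=O.[N:1]#[N:6]`

The pair shown is made of two reactions of a single class: from left to right as drawn, a Curtius rearrangement each time.

Single change between the two: the group on C7. The trifluoroacetyl member has a trifluoroacetyl group there, attached through its carbonyl carbon; the ethoxy member has an ethoxy group, attached through its oxygen. Left-hand side, each member: one molecule, an acyl azide, with C7 bonded to the carbonyl carbon C4, C4 bonded to N3, and the nitrogen chain N3, N1, N6 attached there. Right-hand side, each member: two molecules, an isocyanate and dinitrogen. The isocyanate holds the chain C7, N3, C4, with the oxygen on C4; the dinitrogen is N1 and N6 alone. The bond changes are the same in both members. New on the right: C7-N3 forms. Gone from the left: C7-C4 breaks and N3-N1 breaks. Also drawn differently on the two sides: C4-N3 rises to a double bond, and N1-N6 rises to a triple bond. Where the changed group sits: directly on C7, an atom whose bonds change, on both sides. On the left it is next to C4, with N3 one bond beyond C4. On the right it is next to N3, with C4 one bond beyond N3.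

Both reaction energies are defined alike: the difference between the separate, relaxed molecules of the two sides, with the left-hand side subtracted; neither kind of energy has structures of its own: structures and harmonic frequencies are those of B3LYP-D3(BJ)/def2-SVP; lower means more negative or less positive, and a lower member is named only where the two differ by more than 1.0 kcal/mol; the four reaction energies are computed at B3LYP-D3(BJ)/def2-SVP for the gas phase; zero-point correction means adding, for each molecule, the energy that its harmonic vibrations keep at absolute zero.

In electronic energy, -44.2 kcal/mol is computed as the reaction energy of the trifluoroacetyl member, -49.6 kcal/mol as that of the ethoxy member; the ethoxy member's reaction energy is the lower of the two, by 5.4 kcal/mol.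

The trifluoroacetyl member has a reaction energy of -46.7 kcal/mol in the zero-point-corrected energy, the ethoxy member one of -52.1 kcal/mol: a difference of 5.4 kcal/mol, and the ethoxy member lies lower.

On paper, the ethoxy member's reaction forwards and the trifluoroacetyl member's backwards add up to an exchange, whose energy is the ethoxy member's reaction energy less the trifluoroacetyl member's.

The step from electronic energy to the zero-point-corrected energy changes the reaction energy of the trifluoroacetyl member by -2.5 kcal/mol and that of the ethoxy member by -2.5 kcal/mol; the difference is -5.4 kcal/mol both times: unchanged to the tenth.

The count for this class covers 297 pairs built from 203 reactions: by size, reaction energies shift by 2.6 kcal/mol in the median and differences change by 0.1 kcal/mol; eight in ten differences change by no more than 0.2 kcal/mol; 148 pairs can be ranked in electronic energy, and in the zero-point-corrected energy the ranking is unchanged in 138, reversed in none and lost, as too close, in 10; this pair is part of that count.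

Given a further pair from this class, no correction is applied: the difference in electronic energy is taken over in the zero-point-corrected energy, and eight times out of ten that misses by 0.2 kcal/mol or less; the lower member stays the lower in 138 of 148 pairs that can be ranked; for a single reaction energy the median shift is 2.6 kcal/mol, two times the difference's 0.1 kcal/mol or more; whether the harmonic treatment is right in itself, these counts do not say.

The rule holds exactly here: the difference is the same to the tenth at both settings; in electronic energy as in the zero-point-corrected energy, the lower reaction energy belongs to the ethoxy member.

How often such an estimate holds was counted on some computed cases of the class; for further cases it may hold less often.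

For steps of this kind the more reliable ωB97M-V/def2-TZVP puts the electronic reaction energy about 9 kcal/mol lower than B3LYP-D3(BJ)/def2-SVP does.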